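Notes to self, groups on the reacting atoms, read from `C/[CH:5]=[N+:6](/C)[O-:3].C[C:9](C)=[CH2:1]>>C[C@@H:5]1[N:6](C)[O:3][CH2:1][C:9]1(C)C`. On the left, C5 carries one methyl group and one hydrogen and is double-bonded to N6. N6 carries a methyl group of its own and a formal plus charge, and O3, bonded to N6, carries the formal minus charge. In the other partner, C9 carries two methyl groups and no hydrogen, C1 is a bare methylene end, and a double bond joins the two.

The step drawn here, read from left to right, is a 1,3-dipolar cycloaddition of a nitrone to an alkene.

Now the bonds, straight from the drawing. Two bonds form, C5-C9 and O3-C1. C5-N6 drops to a single bond, and so does C9-C1. N6-O3 is drawn as a single bond on both sides of the arrow. The new ring has five atoms, in the order C5, N6, O3, C1, C9. So the methylene carbon ends up bonded to oxygen, and the carbon with two methyl groups ends up bonded to C5. In that ring C5 still has its methyl group and its hydrogen, N6 still has its methyl group, and the formal charges are gone.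

Ground rules for these notes: here the level is B3LYP-D3(BJ)/def2-SVP in the gas phase, energies are told in electronic energy and a barrier is measured from the complex of the two partners, save where something else is named. Also, bond orders are Wiberg bond orders in the IAO basis and charges are IAO charges. Along the path the bonds change in one stage.

The atom pairs to watch are C5 with C9 and O3 with C1. 3% into the stretch of the path in which the bonds change, the electronic energy at B3LYP-D3(BJ)/def2-SVP in the gas phase stands at 8.3 kcal/mol above the complex of the two partners; C5-C9 is 2.75 Å long (bond order 0.05), O3-C1 is 2.49 Å long (0.07).

Where does the transition state lie on the way? 49% of the stretch of the path in which the bonds change lies before the transition state. And how far have the two forming bonds come at that point? At the transition state the two forming bonds stand, on average, at 41% of their change in bond order; under 40% counts as early and over 60% as late, so it is central; the per cent of the stretch measures something else, the place on the way. How high does the transition state stand? The calculation finds a barrier of 21.3 kcal/mol above the complex of the two partners, in electronic energy at B3LYP-D3(BJ)/def2-SVP in the gas phase. Beside it stands a barrier of 25.9 kcal/mol above the complex of the two partners, in electronic energy at ωB97M-V/def2-TZVP//B3LYP-D3(BJ)/def2-SVP in the gas phase.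

Back to the same two pairs, C5 with C9 and O3 with C1, on the far side of the transition state. 77% into the stretch of the path in which the bonds change, the electronic energy at B3LYP-D3(BJ)/def2-SVP in the gas phase stands at 9.7 kcal/mol above the complex of the two partners; C5-C9 is 1.87 Å long (bond order 0.76), O3-C1 is 1.80 Å long (0.73). The path goes on beyond the point at 77% of that stretch: the energy there is still 26.7 kcal/mol above the minimum at the product end of the path. For the step as a whole, the calculation gives a reaction energy that comes to -17.0 kcal/mol between the minima at the two ends of the path, in electronic energy at B3LYP-D3(BJ)/def2-SVP in the gas phase.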